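What can be trusted before any calculation is the drawing: `COC[C:3]1=[CH:4][C@H:8](c2ccccc2)[S:6](=O)(=O)[CH2:9]1>>COC[C:3](/[CH:4]=[CH:8]/c1ccccc1)=[CH2:9].O=[S:6]=O`. On the left stands a ring of five atoms, closed by a sulfur atom that carries two oxygens. A phenyl group sits on C8, one neighbour of S6. The other neighbour, C9, is a methylene, and next to it C3 carries a methoxymethyl group. C3 and C4 share the ring's double bond. On the right the ring is gone: C8-S6 and C9-S6 break, C8-C4 rises to a double bond, C3-C9 rises to a double bond, and C4-C3 drops to a single bond. A diene capped by the phenyl group remains, beside free sulfur dioxide. As drawn, from left to right, this step is a cheletropic loss of sulfur dioxide from a 3-sulfolene to a diene.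

Two things have to be known: how high the climb is, and where the step ends. The forecaster reasoned that the phenyl group on C8 should stabilise the transition state. It thought the methoxymethyl group on C3 would be mostly a spectator. It expected a barrier noticeably lower than that of an unsubstituted ring. On the balance of the step, the forecaster argued that the new carbon-carbon pi bonds should compensate for the lost carbon-sulfur bonds. It expected a further gain from the very stable sulfur dioxide and from conjugation of the diene with the benzene ring. The forecaster concluded that the step should be downhill.

Is a barrier one number? First the terms must be fixed: the level is ωB97M-V/def2-TZVP//B3LYP-D3(BJ)/def2-SVP in the gas phase and the energies are given in electronic energy, unless something else is named; a barrier is counted from the reactant at its lowest located minimum. The calculation finds a 29.0 kcal/mol barrier in electronic energy above the reactant at its lowest located minimum at ωB97M-V/def2-TZVP//B3LYP-D3(BJ)/def2-SVP in the gas phase. The blind forecast of 32.0 kcal/mol for the barrier in electronic energy above the reactant at its lowest located minimum at ωB97M-V/def2-TZVP//B3LYP-D3(BJ)/def2-SVP in the gas phase lies 3.0 kcal/mol over the calculated value.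

Does the count depend on where it starts? A second starting point exists, and it carries a 27.7 kcal/mol barrier in electronic energy above the minimum at the reactant end of the path at ωB97M-V/def2-TZVP//B3LYP-D3(BJ)/def2-SVP in the gas phase.

And how much hangs on the method, with the geometries left alone? On the geometries optimised at B3LYP-D3(BJ)/def2-SVP, the saddle point's and those of the minima on both sides, the barrier in electronic energy above the reactant at its lowest located minimum in the gas phase comes to 15.2 kcal/mol at B3LYP-D3(BJ)/def2-SVP, 23.6 kcal/mol at M06-2X/6-311+G(d,p), 25.8 kcal/mol at PBE0-D3(BJ)/def2-TZVP, 24.1 kcal/mol at ωB97X-D/6-311+G(d,p) and 29.0 kcal/mol at ωB97M-V/def2-TZVP. How far does each method stand from the level that produced the geometries? Going from B3LYP-D3(BJ)/def2-SVP to M06-2X/6-311+G(d,p)//B3LYP-D3(BJ)/def2-SVP, in electronic energy in the gas phase, raises the barrier, counted from the reactant at its lowest located minimum, by 8.4 kcal/mol. In the same terms, going from B3LYP-D3(BJ)/def2-SVP to PBE0-D3(BJ)/def2-TZVP//B3LYP-D3(BJ)/def2-SVP, in electronic energy in the gas phase, raises the barrier, counted from the reactant at its lowest located minimum, by 10.6 kcal/mol. Lastly, going from B3LYP-D3(BJ)/def2-SVP to ωB97X-D/6-311+G(d,p)//B3LYP-D3(BJ)/def2-SVP, in electronic energy in the gas phase, raises the barrier, counted from the reactant at its lowest located minimum, by 8.9 kcal/mol.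

Where does the step end? The path closes with a reaction energy in electronic energy between the minima at the two ends of the path at ωB97M-V/def2-TZVP//B3LYP-D3(BJ)/def2-SVP in the gas phase that comes to 12.9 kcal/mol. Another level yields a reaction energy in electronic energy between the minima at the two ends of the path at B3LYP-D3(BJ)/def2-SVP in the gas phase that comes to -0.7 kcal/mol. The separate molecules bring a reaction energy in electronic energy between the separate, relaxed molecules of the two sides at ωB97M-V/def2-TZVP//B3LYP-D3(BJ)/def2-SVP in the gas phase that comes to 16.2 kcal/mol. On the overall balance, the blind forecast of -12.0 kcal/mol for the reaction energy in electronic energy between the separate, relaxed molecules of the two sides at ωB97M-V/def2-TZVP//B3LYP-D3(BJ)/def2-SVP in the gas phase lies 28.2 kcal/mol under the calculated value.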